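What has to happen in this bicyclic ketone for its carbonyl bridge to leave as carbon monoxide, and what does that departure cost? The step as drawn is `Cl[C:4]1=[C:1](c2ccccn2)[C@H:5]2CC[C@@H:9]1[C:8]2=[O:6]>>[O+:6]#[C-:8].Cl[C:4]1=[CH:9]CC[CH:5]=[C:1]1c1ccccn1`. The step drawn here, read from left to right, is a cheletropic loss of carbon monoxide from a cyclic ketone to a diene.

Start with the left side. The reactant is a bridged bicyclic ketone built on a six-membered carbon ring. Its carbonyl carbon C8, bonded to O6, is linked to the two bridgehead carbons C5 and C9. The ring's double bond joins C4 and C1. C4 bears chlorine and is bonded to C9; C1 bears a pyridine ring and is bonded to C5. Two bonds break, C9-C8 and C5-C8. On the right side, C9-C4 and C1-C5 rise to double bonds, C8-O6 rises to a triple bond and C4-C1 drops to a single bond, which gives the diene `ClC1=CCCC=C1c1ccccn1` beside carbon monoxide, `[C-]#[O+]`.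

Three questions are open. How far has each bond to C8 opened at the saddle point? What has happened by then to the ring bonds and to the carbon-oxygen bond? Where does the saddle point lie between the two ends?

The path opens with C9-C8 measuring 1.55 Å at the reactant end of the path and C5-C8 measuring 1.54 Å. At the saddle point the optimised structure has 2.23 Å for C9-C8 and 2.02 Å for C5-C8 at the transition state. For what comes next, the charges are IAO charges and the bond orders are of Wiberg's kind, in the IAO basis, at B3LYP-D3(BJ)/def2-SVP. The two bonds to C8 stand at C9-C8 with a bond order of 0.32 at the transition state and C5-C8 with a bond order of 0.43. C9-C8 has made 65% of its change in bond order, and C5-C8 has made 53% of its change in bond order. On average the two breaking bonds stand at 59% of their change in bond order, and the pair shows a synchronicity of 0.90 at the transition state.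

Around the ring, the same structure has C9-C4 with a bond order of 1.43 at the transition state, C1-C5 with a bond order of 1.32 and C4-C1 with a bond order of 1.31. The leaving unit has C8-O6 with a bond order of 2.26. What becomes of the charge on the leaving carbon? The path starts with a charge of 0.40 e on C8 at the reactant end of the path and reaches a charge of 0.20 e on C8 at the transition state.

As for the position, the saddle point is central, and the path has a single stage.

That leaves the cost. Here the level is ωB97M-V/def2-TZVP//B3LYP-D3(BJ)/def2-SVP in the gas phase, the energies are given in electronic energy and a barrier is counted from the reactant at its lowest located minimum, unless something else is named. The calculation gives a barrier of 39.3 kcal/mol at ωB97M-V/def2-TZVP//B3LYP-D3(BJ)/def2-SVP in the gas phase, in electronic energy, above the reactant at its lowest located minimum. The step ends with a reaction energy of 10.6 kcal/mol at ωB97M-V/def2-TZVP//B3LYP-D3(BJ)/def2-SVP in the gas phase, in electronic energy, between the separate, relaxed molecules of the two sides.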